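Question: what happens to the bonds along the path of the reaction below, and how high is its barrier?

At the reactant end of the path stand two partners, and the reaction as drawn is `C1CC1C[C:3](CC1CC1)=[O+:4][O-:5].[NH3:6]>>C1CC1C[C:3](CC1CC1)([O:4][OH:5])[NH2:6]`. The step drawn here, read from left to right, is an addition of an N-H bond across a carbonyl oxide. The partner `C1CC1C[C:3](CC1CC1)=[O+:4][O-:5]` has C3 at its centre. Two methylene groups stand on C3, and each of them carries a cyclopropyl ring of three carbons. C3 is double-bonded to O4, O4 carries a positive formal charge, and O4 is joined by a single bond to O5, which carries a negative formal charge. The other partner, `[NH3:6]`, has three hydrogens on N6, and one of these is H6.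

In the drawn product `C1CC1C[C:3](CC1CC1)([O:4][OH:5])[NH2:6]` the formal charges are gone. C3 now has four neighbours: the two methylene carbons, O4 and N6. The chain from C3 through O4 to O5 stays unbroken, and N6 keeps the other two hydrogens as an amino group. Two bonds form, C3-N6 and O5-H6, and one breaks, N6-H6. C3-O4 drops to a single bond. H6 thus passes from N6 to O5, and N6 ends up on C3.

To follow the path in numbers, two conventions are needed. What follows is electronic energy at B3LYP-D3(BJ)/def2-SVP in the gas phase, with each barrier counted from the complex of the two partners, wherever nothing else is named. By bond order is meant the Wiberg bond order in the IAO basis.

The atoms to watch along the path are C3, N6, O5 and H6: once 2% of the stretch of the path in which the bonds change lies behind, the electronic energy at B3LYP-D3(BJ)/def2-SVP in the gas phase has come to 2.3 kcal/mol above the complex of the two partners; C3-N6 measures 2.36 Å (bond order 0.14), O5-H6 measures 2.06 Å (0.06), N6-H6 measures 1.03 Å (0.87).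

Where does the transition state lie? The transition state lies at 35% of the stretch of the path in which the bonds change. The calculation finds a 3.8 kcal/mol barrier at B3LYP-D3(BJ)/def2-SVP in the gas phase, in electronic energy, above the complex of the two partners for this saddle point. Beside it stands a 4.9 kcal/mol barrier at ωB97M-V/def2-TZVP//B3LYP-D3(BJ)/def2-SVP in the gas phase, in electronic energy, above the complex of the two partners. How far have the forming and breaking bonds come at this point? The three forming and breaking bonds have made 18% of their change in bond order at the transition state, on average: by that measure (under 40% early, over 60% late) it is early; where it lies on the way, in per cent of the stretch, is another measure. Which of the two new bonds has come further there? At the transition state, C3-N6 is further along than O5-H6. And how does N6-H6, the bond that breaks, stand against each of the two new bonds? C3-N6 is further along than N6-H6 at the transition state. N6-H6 and O5-H6 are about equally far along at the transition state.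

Now look again at C3-N6, O5-H6 and N6-H6: once 51% of the stretch of the path in which the bonds change lies behind, the electronic energy at B3LYP-D3(BJ)/def2-SVP in the gas phase has come to 2.7 kcal/mol above the complex of the two partners; C3-N6 measures 1.88 Å (bond order 0.53), O5-H6 measures 1.70 Å (0.17), N6-H6 measures 1.08 Å (0.74). At 51% of that stretch the path is not yet at its end: the energy there lies 34.6 kcal/mol above the minimum at the product end of the path. The path as a whole has a reaction energy of -31.9 kcal/mol at B3LYP-D3(BJ)/def2-SVP in the gas phase, in electronic energy, between the minima at the two ends of the path.

Do the bonds change together or one after the other? Along the path O5-H6 lags behind C3-N6. Along the path C3-N6 changes before N6-H6, and along the path O5-H6 and N6-H6 change together. Where does each bond reach the midpoint of its change? C3-N6 has made half of its change by 49% of the stretch of the path in which the bonds change. O5-H6 has made half of its change by 73% of that stretch, and N6-H6 has made half of its change by 74% of that stretch. The path runs in one stage.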